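The reactant `CC(C)(C)[C:1]([O:3][CH2:7][CH:2]=[CH2:6])=[CH2:8]` is an allyl vinyl ether. C1 carries a tert-butyl group, the terminal methylene C8 through a double bond, and the ether oxygen O3. O3 is joined to the methylene C7, C7 to C2, and C2 is drawn with a double bond to the terminal methylene C6. The product `CC(C)(C)[C:1](=[O:3])[CH2:8][CH2:6][CH:2]=[CH2:7]` is a ketone with a terminal alkene. Reading one structure against the other gives the bond changes. C8-C6 forms. O3-C7 breaks. C1-O3 rises to a double bond and C7-C2 rises to a double bond. C8-C1 drops to a single bond and C2-C6 drops to a single bond. At the transition state the reacting atoms C8, C1, O3, C7, C2 and C6 form a ring of six atoms, and the shape studied is the boat.

From the structures alone a forecaster reasoned as follows. The forecaster thought of the tert-butyl group as mainly a spectator that might add a little to the barrier. The boat was expected to cost more than a chair would, so the barrier should come out correspondingly raised. The forecaster reasoned that the oxygen lone pair would stabilise positive character at C1 and that the ether oxygen would depart readily, so the carbon-oxygen bond should change ahead of the new carbon-carbon bond. The forecaster pictured both partial bonds at comparable stretched lengths at the saddle point, so the transition state should lie midway. The two changes were expected to overlap along a path through one transition state, so the path should show no separate phases.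

Two conventions are needed for following the path. For the energies, the level is B3LYP-D3(BJ)/def2-SVP in the gas phase and the energies are given in electronic energy, unless something else is named; a barrier is counted from the minimum at the reactant end of the path. For the bonds, charges are IAO charges and bond orders are Wiberg bond orders in the IAO basis.

The place to start is the reactant end of the stretch, with attention to the distance between the two terminal methylene carbons and to the ether bond at C7: 4% into the stretch of the path in which the bonds change, the electronic energy at B3LYP-D3(BJ)/def2-SVP in the gas phase stands at 15.7 kcal/mol above the minimum at the reactant end of the path; C8-C6 is 2.72 Å long (bond order 0.04), O3-C7 is 1.51 Å long (0.86). What comes next is the top of the profile. There the computed path shows a 30.1 kcal/mol barrier in electronic energy above the minimum at the reactant end of the path at B3LYP-D3(BJ)/def2-SVP in the gas phase, and a single-point energy on the same geometry yields a 36.0 kcal/mol barrier in electronic energy above the minimum at the reactant end of the path at ωB97M-V/def2-TZVP//B3LYP-D3(BJ)/def2-SVP in the gas phase. On the height, the blind forecast of 32.0 kcal/mol for the barrier in electronic energy above the minimum at the reactant end of the path at B3LYP-D3(BJ)/def2-SVP in the gas phase came out 1.9 kcal/mol too high, which counts as a hit.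

Where on the stretch does this summit lie? The transition state comes at 42% of the stretch of the path in which the bonds change. The blind forecast that the transition state would be central holds: judged by how far the bond changes have come, the transition state is central.

Which of the two sigma bonds has come further at that place? O3-C7 is further along than C8-C6 at the transition state. The midpoints of the two changes can be located as well: O3-C7 reaches half of its change at 38% of the stretch of the path in which the bonds change, whereas C8-C6 reaches half of its change at 55% of that stretch. Now the sequence. The blind forecast that O3-C7 would change before C8-C6 along the path holds: along the path O3-C7 changes before C8-C6. As to the form of the profile, the forecast that the path would run in one stage holds: the path has a single stage.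

It remains to look at the product end, where the same two distances and the energy are to be read again: 98% into the stretch of the path in which the bonds change, the electronic energy at B3LYP-D3(BJ)/def2-SVP in the gas phase stands at 0.8 kcal/mol below the minimum at the reactant end of the path; C8-C6 is 1.68 Å long (bond order 0.92), O3-C7 is 2.40 Å long (0.03).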